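`C[C:4]#[N+:8][CH-:5]/[CH:7]=[C:6](/C(F)(F)F)[CH3:2]`

Start with what hangs on the atoms that matter. C2 is a methyl carbon sitting on C6, and C6 also carries the trifluoromethyl group and the double bond to C7. C7 is bonded to C5, the carbon with the formal negative charge, and C5 is tied to the positively charged N8. N8 is triple-bonded to C4, and C4 carries a methyl group of its own. The reaction as drawn is `C[C:4]#[N+:8][CH-:5]/[CH:7]=[C:6](/C(F)(F)F)[CH3:2]>>C/[CH:4]=[N:8]/[CH:5]=[CH:7]\[C:6](C(F)(F)F)=[CH2:2]`. As drawn, from left to right, this step is a [1,6] shift of hydrogen from a methyl group, cis to the dipole on the far carbon of the vinyl group, to the nitrile carbon of a C-vinyl nitrile ylide, giving a 2-azatriene. H2 moves from C2 to C4: H2-C2 breaks and H2-C4 forms. Along the chain, C2-C6 rises to a double bond, C6-C7 drops to a single bond, C7-C5 rises to a double bond and N8-C4 drops from a triple to a double bond.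

How high is the barrier for this hydrogen to cross? Does that figure stay put when the kind of energy or the level of theory changes? And where does the step end up relative to the ylide?

For the figures that follow, energies are given in electronic energy at ωB97M-V/def2-TZVP//B3LYP-D3(BJ)/def2-SVP in the gas phase and a barrier is counted from the reactant at its lowest located minimum, unless something else is named. The hydrogen shift costs a barrier of 15.4 kcal/mol in electronic energy above the reactant at its lowest located minimum at ωB97M-V/def2-TZVP//B3LYP-D3(BJ)/def2-SVP in the gas phase.

Zero-point energy is the vibrational energy that a molecule keeps even in its lowest state. With that term included, the step has a barrier of 13.3 kcal/mol in electronic energy with zero-point energy above the reactant at its lowest located minimum at ωB97M-V/def2-TZVP//B3LYP-D3(BJ)/def2-SVP in the gas phase. For comparison, going from electronic energy to electronic energy with zero-point energy at B3LYP-D3(BJ)/def2-SVP in the gas phase lowers the barrier, counted from the reactant at its lowest located minimum, by 2.1 kcal/mol. Enthalpy puts the step at a barrier of 12.3 kcal/mol in enthalpy above the reactant at its lowest located minimum at ωB97M-V/def2-TZVP//B3LYP-D3(BJ)/def2-SVP in the gas phase. Likewise, going from electronic energy to enthalpy at B3LYP-D3(BJ)/def2-SVP in the gas phase lowers the barrier, counted from the reactant at its lowest located minimum, by 3.1 kcal/mol. In free energy the hydrogen shift needs a barrier of 14.9 kcal/mol in free energy (harmonic, 1 atm) above the reactant at its lowest located minimum at ωB97M-V/def2-TZVP//B3LYP-D3(BJ)/def2-SVP in the gas phase. In the same way, going from electronic energy to free energy (harmonic, 1 atm) at B3LYP-D3(BJ)/def2-SVP in the gas phase moves the barrier, counted from the reactant at its lowest located minimum, by 0.5 kcal/mol: the two values count as about the same. Handling the low modes after Grimme gives a barrier of 14.5 kcal/mol in free energy (low modes after Grimme, 1 atm) above the reactant at its lowest located minimum at ωB97M-V/def2-TZVP//B3LYP-D3(BJ)/def2-SVP in the gas phase. Here too, going from electronic energy to free energy (low modes after Grimme, 1 atm) at B3LYP-D3(BJ)/def2-SVP in the gas phase moves the barrier, counted from the reactant at its lowest located minimum, by 0.9 kcal/mol: the two values count as about the same. With the other standard state, the harmonic treatment gives a barrier of 14.9 kcal/mol in free energy (harmonic, 1 M) above the reactant at its lowest located minimum at ωB97M-V/def2-TZVP//B3LYP-D3(BJ)/def2-SVP in the gas phase. Again, going from electronic energy to free energy (harmonic, 1 M) at B3LYP-D3(BJ)/def2-SVP in the gas phase moves the barrier, counted from the reactant at its lowest located minimum, by 0.5 kcal/mol: the two values count as about the same. The Grimme treatment on that standard state gives a barrier of 14.5 kcal/mol in free energy (low modes after Grimme, 1 M) above the reactant at its lowest located minimum at ωB97M-V/def2-TZVP//B3LYP-D3(BJ)/def2-SVP in the gas phase. Once more, going from electronic energy to free energy (low modes after Grimme, 1 M) at B3LYP-D3(BJ)/def2-SVP in the gas phase moves the barrier, counted from the reactant at its lowest located minimum, by 0.9 kcal/mol: the two values count as about the same.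

Now hold the geometries and change the method. Level after level on the same structures (the saddle point and the minima on both sides, from B3LYP-D3(BJ)/def2-SVP), the barrier in electronic energy above the reactant at its lowest located minimum in the gas phase reads 13.9 kcal/mol at B3LYP-D3(BJ)/def2-SVP, 14.0 kcal/mol at B3LYP-D3(BJ)/6-31G(d), 12.3 kcal/mol at PBE0-D3(BJ)/def2-SVP, 13.0 kcal/mol at PBE0-D3(BJ)/def2-TZVP and 15.4 kcal/mol at ωB97M-V/def2-TZVP. Pair by pair, going from B3LYP-D3(BJ)/def2-SVP to B3LYP-D3(BJ)/6-31G(d)//B3LYP-D3(BJ)/def2-SVP, in electronic energy in the gas phase, moves the barrier, counted from the reactant at its lowest located minimum, by 0.1 kcal/mol: the two values count as about the same. Then, going from B3LYP-D3(BJ)/def2-SVP to PBE0-D3(BJ)/def2-SVP//B3LYP-D3(BJ)/def2-SVP, in electronic energy in the gas phase, lowers the barrier, counted from the reactant at its lowest located minimum, by 1.6 kcal/mol. Lastly, going from B3LYP-D3(BJ)/def2-SVP to PBE0-D3(BJ)/def2-TZVP//B3LYP-D3(BJ)/def2-SVP, in electronic energy in the gas phase, moves the barrier, counted from the reactant at its lowest located minimum, by 0.9 kcal/mol: the two values count as about the same.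

The step ends at the product `C=C(/C=C\N=C\C)C(F)(F)F`. The step shows a reaction energy that comes to -15.4 kcal/mol in electronic energy between the minima at the two ends of the path at B3LYP-D3(BJ)/def2-SVP in the gas phase. The path shows a reaction energy that comes to -22.1 kcal/mol in electronic energy between the minima at the two ends of the path at ωB97M-V/def2-TZVP//B3LYP-D3(BJ)/def2-SVP in the gas phase.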